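In `C=[CH:7][O:5][CH:4]=O>>O=[C:4]=[O:5].C=[CH2:7]`, C7-H4 has to form, and C4-H4 and C7-O5 have to break. In this step a carbon-hydrogen bond forms, a carbon-hydrogen bond breaks, a carbon-oxygen bond breaks and a carbon-oxygen single bond becomes a double bond; the steps of its class, steps that start from one molecule, taken from two public data sets and computed anew, all share this pattern of bonds between the same elements. Membership goes by the changing bonds and by which of them share an atom, not by what else the molecule bears; the largest member has 9 non-hydrogen atoms.

What is the starting molecule? It is vinyl formate, `C=[CH:7][O:5][CH:4]=O`, the ester of formic acid with a vinyl group. Its five heavy atoms make an open chain that ends in the carbonyl oxygen. O5 is the ester oxygen and bridges two carbons by single bonds: C4, the formyl carbon, on one side and C7, the inner carbon of the vinyl group, on the other.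

What sits at the reacting atoms? C4 bears H4, O5 and a doubly bonded oxygen. C7 bears O5, one hydrogen of its own and a double bond to a methylene end. The carbonyl oxygen and the methylene carbon carry no label. As drawn, H4, C4, O5 and C7 make a chain of three bonds.

What shape do the reacting atoms take at the saddle point? There, C4, O5, C7 and H4 form a ring of four atoms.

What comes of the single reactant? Two molecules do. One is carbon dioxide, `O=[C:4]=[O:5]`: C4-O5 rises to a double bond, and C4 bears two doubly bonded oxygens. The other is ethylene, `C=[CH2:7]`: C7 bears the former H4 in place of O5.

The two barriers are taken from the minimum at the reactant end of the path; one level serves throughout, B3LYP-D3(BJ)/def2-SVP, for geometries and harmonic frequencies too; free energies are for an ideal gas at 1 atm, 298.15 K; in this class one molecule passes through the saddle point. From electronic to Gibbs free energy a barrier adds three changes: zero-point energy, thermal enthalpy, and entropy times minus the temperature. For this step the calculation gives 75.0 kcal/mol in electronic energy and 70.9 kcal/mol in free energy: its correction is -4.1 kcal/mol. Four in five of 63 counted steps of the class show a correction from -5.7 kcal/mol to -2.8 kcal/mol, median -4.1 kcal/mol; this step's correction lies inside that range. The rule to carry over: electronic barrier less 4.1 kcal/mol gives the barrier in free energy, within 1.6 kcal/mol for at least four in five counted steps. Here: 75.0 kcal/mol less 4.1 kcal/mol leaves 70.9 kcal/mol, against 70.9 kcal/mol computed: 0.0 kcal/mol apart, inside the margin.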